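What could the forecaster see, and what not? It saw the two reactants, `[H]/N=[C:6]1\CC=[C:7]1[NH2:5]` and `O=[C:3]=[NH:9]`, the product `[H]/N=[C:6](\CC=[C:7]=[NH:5])[C:3](=O)[NH2:9]`, the list of bonds that change, and the method that was going to be applied. It saw no energy, no distance and no bond order.

What do the drawn structures say? C6 and C7 are neighbours in a four-membered ring. C6 carries an exocyclic imine group, and C7 carries the amino nitrogen N5 with the hydrogen H5. In the product the ring is open. C3-C6 forms and C6-C7 breaks. N9-H5 forms and N5-H5 breaks. N5-C7 rises to a double bond, and C3-N9 drops to a single bond. The reacting atoms H5, N5, C7, C6, C3 and N9 make up a ring of six atoms.

How did the forecaster reason toward a barrier? The forecaster reasoned that opening the small ring should help the reaction. It thought that H5 should be ready to leave N5 for N9, and that C3 should readily accept a bond from C6. The forecaster held that cleaving a carbon-carbon single bond and building a cumulated end on C7 would cost energy. It reasoned that moving a hydrogen and breaking such a bond in one event should still be affordable with the ring opening as a help, and it guessed its barrier on that ground.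

What did it expect of the saddle point? The forecaster argued that the product would gain only a limited amount of energy, so the transition state should be balanced. It guessed central. The forecaster expected the new bond to C3 to be partly made, and it expected the ring bond to be stretched yet still present.

What does the saddle point look like in the calculation? The geometry has C3-C6 at 1.87 Å and N9-H5 at 1.70 Å and C6-C7 at 1.98 Å and N5-H5 at 1.07 Å at the transition state.

How far has each bond come? For this question, the charges are IAO charges and the bond orders are of Wiberg's kind, in the IAO basis, at B3LYP-D3(BJ)/def2-SVP on the data set's geometries. For the two carbon-carbon bonds, C3-C6 has made 54% of its change in bond order at the transition state, and C6-C7 has made 63% of its change in bond order. For the two bonds to hydrogen, N9-H5 has made 20% of its change in bond order, and N5-H5 has made 23% of its change in bond order. Between the two groups, at the transition state, C3-C6 is further along than N9-H5, and at the transition state, N5-H5 is less advanced than C6-C7. Over the four bonds, the four forming and breaking bonds have made 40% of their change in bond order on average at the transition state, and the calculation gives a synchronicity of 0.69 at the transition state.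

Where does the charge sit on the transferring end? The calculation gives C3 with a charge of 0.43 e at the transition state, N9 with a charge of -0.57 e and H5 with a charge of 0.29 e.

How high is the saddle point? On the energies, the level is B3LYP-D3/TZVP in the gas phase and the energies are given in electronic energy, unless something else is named; a barrier is counted from the separate reactants, each as the data set optimised it on its own. The energies are the RGD1 data set's own, at B3LYP-D3/TZVP; the set assigned the saddle point to this reaction with a trained classifier and reports no path followed from it at a DFT level; bond orders and charges are ours, at B3LYP-D3(BJ)/def2-SVP on the data set's geometries. The calculation gives a 59.5 kcal/mol barrier in electronic energy at B3LYP-D3/TZVP in the gas phase (above the separate reactants, each as the data set optimised it on its own). For the two sides it gives a reaction energy of -16.1 kcal/mol in electronic energy at B3LYP-D3/TZVP in the gas phase (between the molecules of the two sides, each as the data set optimised it on its own). For the back reaction it gives a reverse barrier of 75.5 kcal/mol in electronic energy at B3LYP-D3/TZVP in the gas phase (above the product as the data set optimised it on its own).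

What became of the guesses? On the barrier, the blind forecast of 28.0 kcal/mol for the barrier in electronic energy at B3LYP-D3/TZVP in the gas phase (above the separate reactants, each as the data set optimised it on its own) came out 31.5 kcal/mol too low. On the look of the saddle point, the blind forecast that the transition state would be central holds: the saddle point is central. On the forming carbon-carbon bond, the blind forecast of 2.05 Å for C3-C6 at the transition state came out 0.18 Å too long. On the ring bond, the forecast of 1.95 Å for C6-C7 came out 0.03 Å too short, which counts as a hit.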